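`C=[CH:7][C:8](C)(C#N)[CH2:9][O:3]C>>C[C:8](C#N)=[CH2:9].C=[CH:7][O:3]C`

A quaternary carbon bears a methyl group, a cyano group, a vinyl group and a methoxymethyl arm; the drawing turns this molecule into an alkene nitrile and methyl vinyl ether. C7-O3 forms, while C7-C8 and O3-C9 break. Which has come furthest at the transition state: the bond from the vinyl group to the quaternary carbon, the bond from the ether oxygen to its methylene carbon, or the new bond from that oxygen to the vinyl carbon?

The reactant is `C=[CH:7][C:8](C)(C#N)[CH2:9][O:3]C`, and the two fragments are `C[C:8](C#N)=[CH2:9]` and `C=[CH:7][O:3]C`. For these two fragments, the product end of the path is one complex in which the product molecules lie side by side.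

The Wiberg bond orders (IAO basis, at B3LYP-D3(BJ)/def2-SVP) of the bonds that change, each at the reactant end of the path, at the transition state and at the product end: C7-O3 0.00, 0.66, 1.09; C7-C8 0.98, 0.38, 0.00; O3-C9 1.00, 0.72, 0.00; C8-C9 0.93, 1.11, 1.85.

C7-C8 joins the inner vinyl carbon to the quaternary carbon, and O3-C9 is the bond of the ether oxygen to the methylene group. In the calculation, among the bonds that form or break the one furthest along at the transition state is C7-C8, which breaks, at 61% of its change in bond order; the one least far along is O3-C9, which breaks, at 28%.

The synchronicity at the transition state is 0.78: it is counted only over the bonds that form or break (C7-O3, C7-C8 and O3-C9), not over those that only change their order, and 1 would mean that all of them have gone through the same share of their change in bond order.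

Atom by atom, the IAO charge, at B3LYP-D3(BJ)/def2-SVP, in e at the reactant end of the path, the transition state, the product end: C7 -0.12, 0.04, 0.07; C8 -0.01, -0.17, -0.01; C9 -0.02, -0.06, -0.24; O3 -0.37, -0.22, -0.32.

C8 is the quaternary carbon that holds the cyano group and the methyl group, with C7 and C9 as its other neighbours. The computed charges show that on the way to the transition state C8 has become more negative by 0.16 e: the largest such shift among the labelled atoms.

O3 is the ether oxygen, with a methyl group on its other side, and C7 is the vinyl carbon next to the terminal methylene group. For this pair, the two largest shifts toward positive charge among the labelled atoms on the way to the transition state are O3's and C7's: 0.15 e and 0.16 e.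

The Wiberg orders of an atom's own changing bonds, summed at the reactant end of the path, then at the transition state, then at the product end: C8 (C7-C8 and C8-C9): 1.91, 1.49, 1.85, with its lowest value at the transition state; O3 (C7-O3 and O3-C9): 1.00, 1.38, 1.09, with its highest value at the transition state; C7 (C7-O3 and C7-C8): 0.98, 1.04, 1.09, with a value at the transition state that is neither its lowest nor its highest by as much as 0.10.

The reacting atoms C7, C8, C9 and O3 form a ring of four atoms at the transition state, and the calculation finds an 82.7 kcal/mol barrier in electronic energy above the minimum at the reactant end of the path at ωB97M-V/def2-TZVP//B3LYP-D3(BJ)/def2-SVP in the gas phase.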